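Bonds to make and break in `C[OH:2].[H]/N=[CH:1]/[CH:3]=C>>[H]/N=[CH:1]/[O:2]C.C=[CH2:3]`: H2-C3 and O2-C1 form, O2-H2 and C1-C3 break. Sorted by what happens to the bonds, this step stands with steps that start from two molecules, from a public data set, recomputed alike, in which likewise a carbon-hydrogen bond forms, a carbon-oxygen bond forms, a carbon-carbon bond breaks and a hydrogen-oxygen bond breaks. The class takes in which changing bonds share an atom and leaves out all else in a structure; in size the members go up to 10 non-hydrogen atoms.

One reactant is methanol, `C[OH:2]`: O2 carries the methyl group and H2, and H2 is the hydroxyl hydrogen. The other, `[H]/N=[CH:1]/[CH:3]=C`, is an open chain of four heavy atoms: a nitrogen, C1, C3 and a terminal methylene carbon. That nitrogen carries one hydrogen and is double-bonded to C1. C1 carries one hydrogen of its own. C3 also carries one hydrogen and is double-bonded to the methylene carbon. So C1 is the carbon of the imine unit and C3 is the inner carbon of the vinyl group. C1-C3 is the single bond in the middle of the chain, with a double bond on each side of it. Both reactants are open-chain and all four species are drawn neutral. At the saddle point the reacting atoms form a ring of four atoms: O2, H2, C3 and C1. New in the products: C1 bears O2 with its methyl group, which gives methyl formimidate, `[H]/N=[CH:1]/[O:2]C`, and C3 bears the former H2, which gives ethene, `C=C`.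

Gas phase, electronic energies, barriers from the separated molecules; the geometries come from B3LYP-D3(BJ)/def2-SVP. At B3LYP/def2-SVP this step's barrier is 78.0 kcal/mol, at B3LYP-D3(BJ)/def2-SVP 74.5 kcal/mol: a move by -3.5 kcal/mol. Of its class 69 steps are computed alike: for them that move has a median of -4.2 kcal/mol, and eight of ten lie between -5.2 kcal/mol and -3.4 kcal/mol: this step lies inside that span. The barrier at B3LYP-D3(BJ)/def2-SVP of a next step computed alike is estimated by its barrier at B3LYP/def2-SVP with the class's median added, give or take 1.0 kcal/mol: the sum lay that near in eight of ten or more of the steps counted. Left as it stands, this step's 78.0 kcal/mol at B3LYP/def2-SVP lies 3.5 kcal/mol from its barrier at B3LYP-D3(BJ)/def2-SVP; adding the median gives 73.8 kcal/mol and leaves 0.7 kcal/mol: within the allowance. This step is itself among the 69 steps counted.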